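`COC(=O)[C:6]1=[C:5](C(F)(F)F)[C@H:10]2[C:1](Cl)=[CH:7][C@@H:11]1[C:9](=O)[O:4]2`

A chlorine on C1, a trifluoromethyl group on C5 and a methyl ester group on C6 stand next to the reacting atoms in the step as drawn: `COC(=O)[C:6]1=[C:5](C(F)(F)F)[C@H:10]2[C:1](Cl)=[CH:7][C@@H:11]1[C:9](=O)[O:4]2>>O=[C:9]=[O:4].COC(=O)[c:6]1[cH:11][cH:7][c:1](Cl)[cH:10][c:5]1C(F)(F)F`.

The step drawn here, read from left to right, is a retro-Diels-Alder loss of carbon dioxide from the bicyclic adduct of a 2-pyrone and an alkyne.

What is the reactant built from? It is a bicycle with two bridgehead carbons, C10 and C11, each carrying one hydrogen. Three bridges of two atoms join them. One is the C6-C5 double bond, with C5 bound to C10 and C6 bound to C11. A second is the C7-C1 double bond, with C1 bound to C10 and C7, which bears a hydrogen, bound to C11. The third is a lactone link: C10 bears O4, C11 bears the carbonyl carbon C9, and O4 and C9 are bound to each other.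

Which bonds are lost? C11-C9 breaks and C10-O4 breaks. The whole lactone bridge leaves, C9 with its carbonyl oxygen and O4, as carbon dioxide, in which O4-C9 rises to a double bond.

What is new in the large product? The six carbons left behind form a benzene ring. C11-C7, C11-C6, C1-C10 and C10-C5 gain double-bond character, while C7-C1 and C6-C5, double bonds in the reactant, become bonds of that ring. C10 and C11 now bear hydrogen alone beside their two ring neighbours.

Measured from the reactant at its lowest located minimum, the two barriers share one level, B3LYP-D3(BJ)/def2-SVP in the gas phase, which also gave geometries and harmonic frequencies; in this class one molecule passes through the saddle point.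

Vibrations keep half a quantum each even at absolute zero: the zero-point energy; its change on the way to the saddle point goes into the barrier.

With zero-point energy the barrier of this step reads 15.2 kcal/mol, in electronic energy 17.1 kcal/mol: they differ by the correction, -1.9 kcal/mol.

356 steps counted for the class: a median correction of -1.7 kcal/mol, four in five between -1.9 kcal/mol and -1.5 kcal/mol; this step's correction lies at the lower end of that range.

With 1.7 kcal/mol taken off, the electronic barrier met the barrier with zero-point energy within 0.2 kcal/mol in at least four of five counted steps; the same serves for a further step of the class.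

Applied here the rule yields 15.4 kcal/mol, the calculation 15.2 kcal/mol; that leaves 0.2 kcal/mol, which is inside the margin.

How often such an estimate holds was counted on some computed cases of the class; for further cases it may hold less often.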